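`C=[C:4]1C[C-:9](C)[C:8](=[CH2:2])[N@@H+:3]1C`

The five-membered ring of the reactant holds N3, C4, C8, C9 and one ring methylene carbon. N3 carries a hydrogen, a methyl group and the positive formal charge, and it stands between C4 and C8. Each of these two carbons bears an exocyclic methylene group, the one on C8 ending in C2. C9 carries the negative formal charge and a methyl group, and it is bonded to C8 and to the ring methylene carbon, whose other neighbour is C4.

The reaction as drawn is `C=[C:4]1C[C-:9](C)[C:8](=[CH2:2])[N@@H+:3]1C>>C=[C:4]1C[C:9]1(C)[C:8](=[CH2:2])[NH:3]C`. C9-C4 forms and N3-C4 breaks in the same step. C4, C9 and the ring methylene carbon thus close a three-membered ring, and N3 remains on C8 with its hydrogen and its methyl group. The product as drawn has neither formal charge.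

The saddle point and the minima on both sides were optimised at B3LYP-D3(BJ)/def2-SVP. The levels B3LYP/def2-SVP and M06-2X/def2-TZVP are single points on those geometries. What does each single point do to the barrier of this step? How high is the barrier at each level? The level is B3LYP-D3(BJ)/def2-SVP in the gas phase and the energies are given in electronic energy, unless something else is named; a barrier is counted from the minimum at the reactant end of the path.

The first single point keeps the basis set of the optimisation: set against B3LYP-D3(BJ)/def2-SVP, B3LYP/def2-SVP//B3LYP-D3(BJ)/def2-SVP moves the barrier, counted from the minimum at the reactant end of the path, by 0.8 kcal/mol, which counts as about the same, both in electronic energy in the gas phase. The second differs in functional and in basis set: set against B3LYP-D3(BJ)/def2-SVP, M06-2X/def2-TZVP//B3LYP-D3(BJ)/def2-SVP moves the barrier, counted from the minimum at the reactant end of the path, by 0.7 kcal/mol, which counts as about the same, both in electronic energy in the gas phase.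

How high, then, does the saddle point stand at each level? With the saddle point and the minima on both sides kept as optimised at B3LYP-D3(BJ)/def2-SVP, the barrier in electronic energy above the minimum at the reactant end of the path in the gas phase comes to 28.3 kcal/mol at B3LYP-D3(BJ)/def2-SVP, 27.4 kcal/mol at B3LYP/def2-SVP and 29.0 kcal/mol at M06-2X/def2-TZVP.

What remains is the energy of the product minimum relative to the reactant minimum, at the same three levels. The optimisation's own energies yield a -22.0 kcal/mol reaction energy in electronic energy between the minima at the two ends of the path at B3LYP-D3(BJ)/def2-SVP in the gas phase. The first single point yields a -23.1 kcal/mol reaction energy in electronic energy between the minima at the two ends of the path at B3LYP/def2-SVP//B3LYP-D3(BJ)/def2-SVP in the gas phase, and the second a -23.8 kcal/mol reaction energy in electronic energy between the minima at the two ends of the path at M06-2X/def2-TZVP//B3LYP-D3(BJ)/def2-SVP in the gas phase.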